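The reactant `C[C@H:7]1[CH:1]=[C:4](c2ccncc2)[CH2:6][C:2]1=[O:8]` is a five-membered cyclic ketone. Its carbonyl carbon C2 is bonded to C7, which carries a methyl group and a hydrogen, and to C6, a methylene carbon. The ring double bond joins C1, the neighbour of C7, to C4, the neighbour of C6, and C4 also carries a pyridyl group. Drawn in full, the step is `C[C@H:7]1[CH:1]=[C:4](c2ccncc2)[CH2:6][C:2]1=[O:8]>>C/[CH:7]=[CH:1]\[C:4](c1ccncc1)=[CH2:6].[C-:2]#[O+:8]`. As drawn, from left to right, this step is a cheletropic loss of carbon monoxide from a cyclic ketone to a diene.

Two bonds must break, C7-C2 and C6-C2, and both belong to the carbonyl carbon. C7-C1 rises to a double bond, C4-C6 rises to a double bond, and C1-C4 drops to a single bond. C2-O8 becomes the triple bond of the departing molecule. How high is the saddle point that connects these two ends? What number stands for it in each kind of energy, and from where is that number counted?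

A convention has to be named: barriers are counted from the reactant at its lowest located minimum; unless something else is named they are given in electronic energy, in the gas phase, at ωB97M-V/def2-TZVP//B3LYP-D3(BJ)/def2-SVP. On this convention the calculation finds a 60.3 kcal/mol barrier in electronic energy above the reactant at its lowest located minimum at ωB97M-V/def2-TZVP//B3LYP-D3(BJ)/def2-SVP in the gas phase.

The same saddle point then takes other values, one kind of energy at a time. The first addition brings a 57.7 kcal/mol barrier in electronic energy with zero-point energy above the reactant at its lowest located minimum at ωB97M-V/def2-TZVP//B3LYP-D3(BJ)/def2-SVP in the gas phase. The next entry on the ladder is a 58.1 kcal/mol barrier in enthalpy above the reactant at its lowest located minimum at ωB97M-V/def2-TZVP//B3LYP-D3(BJ)/def2-SVP in the gas phase. The free energy of activation is the difference in free energy between the transition state and the reactant, the quantity that enters transition-state theory for the rate constant. The computed value is a 57.5 kcal/mol barrier in free energy (harmonic, 1 atm) above the reactant at its lowest located minimum at ωB97M-V/def2-TZVP//B3LYP-D3(BJ)/def2-SVP in the gas phase. Treating the low modes differently gives a 57.4 kcal/mol barrier in free energy (low modes after Grimme, 1 atm) above the reactant at its lowest located minimum at ωB97M-V/def2-TZVP//B3LYP-D3(BJ)/def2-SVP in the gas phase. A change of standard state then gives a 57.4 kcal/mol barrier in free energy (low modes after Grimme, 1 M) above the reactant at its lowest located minimum at ωB97M-V/def2-TZVP//B3LYP-D3(BJ)/def2-SVP in the gas phase. Seen as a shift, going from electronic energy to free energy (low modes after Grimme, 1 M) at B3LYP-D3(BJ)/def2-SVP in the gas phase lowers the barrier, counted from the reactant at its lowest located minimum, by 3.0 kcal/mol.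

What about the starting point of the count? The step as drawn has one reactant molecule, so there are no two partners to bring together. The minimum at the reactant end of the path is a starting point of its own, and from there the calculation places a 60.3 kcal/mol barrier in electronic energy above the minimum at the reactant end of the path at ωB97M-V/def2-TZVP//B3LYP-D3(BJ)/def2-SVP in the gas phase.

Where does the step lead? The products are the diene `C=C(/C=C\C)c1ccncc1` and carbon monoxide, `[C-]#[O+]`. The step carries a reaction energy in electronic energy between the minima at the two ends of the path at B3LYP-D3(BJ)/def2-SVP in the gas phase that comes to 31.3 kcal/mol. The path shows a reaction energy in electronic energy between the minima at the two ends of the path at ωB97M-V/def2-TZVP//B3LYP-D3(BJ)/def2-SVP in the gas phase that comes to 26.5 kcal/mol.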